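The forecaster had the two drawn molecules, the product, the list of bonds that change and the shape asked for. It had no geometry, no energy and no bond order from any calculation. Here is what it was looking at: `Cl[C:8]([CH:5]=[CH2:9])=[CH2:7].COC(=O)[C:1](SC)=[CH2:2]>>COC(=O)[C@@:1]1(SC)[CH2:7][C:8](Cl)=[CH:5][CH2:9][CH2:2]1`. To fix the names, partner A is `[CH2:9]=[CH:5][C:8](=[CH2:7])Cl`, which bears C5, C7, C8 and C9, and partner B is `[CH2:2]=[C:1](SC)C(=O)OC`, which bears C1 and C2.

Anyone can read the outline off the drawings. The four carbons C7, C8, C5 and C9 of partner A meet the two alkene carbons C1 and C2 of partner B, and a six-membered carbon ring results. C9-C2 forms and C7-C1 forms. The bonds C9-C5, C8-C7 and C2-C1 each drop to a single bond, and C5-C8 rises to a double bond. C8 bears the chlorine. C1 bears both the ester group and the methylthio group, and in the product it carries four carbon or sulfur neighbours and no hydrogen. C9 and C2 are plain methylene ends.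

The forecaster reasoned that the two new bonds would not be equally far along at the saddle point. It expected the link between the two unsubstituted ends, C9 and C2, to be the easier one to make. The forecaster thought that C7-C1 should stay much longer, since the ester and methylthio groups on C1 would stabilise the charge and radical character building there and would discourage a close approach. For the barrier, the forecaster argued that chlorine and the methylthio group would give only weak polar help, and that joining two molecules into one should carry an entropy cost. It expected a fairly high free energy barrier on that account. With one bond advanced and the other not, the forecaster judged that the transition state would sit in the middle of the overall path.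

Now to the optimised saddle point, which is the exo arrangement, with the ester carbonyl s-cis to the C2-C1 double bond and the reacting atoms in a ring of six. The bond between the two methylene ends comes first, and the structure has C9-C2 at 1.97 Å at the transition state. The forecast of 2.15 Å for C9-C2 was 0.18 Å too long. In the finished ring this same contact ends up as C9-C2 at 1.55 Å at the product end of the path.

The other contact runs to the carbon with the two substituents. The geometry shows C7-C1 at 2.97 Å at the transition state. On this distance, the forecast of 2.65 Å for C7-C1 was 0.32 Å too short.

Distances alone do not tell how much bonding is there, and for that a convention is needed: charges are IAO charges and bond orders are Wiberg bond orders in the IAO basis, at B3LYP-D3(BJ)/def2-SVP. Between the methylene ends the analysis finds a bond order of 0.51 for C9-C2 at the transition state, and at the substituted carbon a bond order of 0.12 for C7-C1. The old double bonds can be checked in the same way. Partner B's alkene has a bond order of 1.39 for C2-C1. Within partner A one finds a bond order of 1.42 for C9-C5 and a bond order of 1.64 for C8-C7, while the middle bond of the diene has a bond order of 1.27 for C5-C8. Expressed as progress, C9-C2 has covered 50% of the way to its product bond order, and C7-C1 has covered 12% of the way to its product bond order. On average the two forming bonds stand at 31% of their change in bond order. As to where that places the saddle point on the path, the blind forecast that the transition state would be central does not hold: the transition state is early.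

What remains is the energy, and a word on bookkeeping belongs here: unless something else is named, an energy here is a free energy (harmonic, 1 M) at ωB97M-V/def2-TZVP on geometries from B3LYP-D3(BJ)/def2-SVP in the gas phase, and a barrier is counted from the separated molecules. Ring formation as a whole comes with a reaction energy of -31.8 kcal/mol in free energy (harmonic, 1 M) between the separate, relaxed molecules of the two sides at ωB97M-V/def2-TZVP//B3LYP-D3(BJ)/def2-SVP in the gas phase. Bending the two molecules into their saddle-point shapes has a price, and the electronic distortion energy of partner A at B3LYP-D3(BJ)/def2-SVP in the gas phase, 14.9 kcal/mol, is larger than that of partner B, 12.1 kcal/mol. Set against that price is an electronic interaction energy of -20.6 kcal/mol between the two distorted partners at the transition state at B3LYP-D3(BJ)/def2-SVP in the gas phase. The climb that a chemist cares about is the one in free energy, and the calculation arrives at a barrier in free energy (harmonic, 1 M) above the separated molecules at ωB97M-V/def2-TZVP//B3LYP-D3(BJ)/def2-SVP in the gas phase that comes to 28.6 kcal/mol. For that figure, the blind forecast of 30.0 kcal/mol for the barrier in free energy (harmonic, 1 M) above the separated molecules at ωB97M-V/def2-TZVP//B3LYP-D3(BJ)/def2-SVP in the gas phase was 1.4 kcal/mol too high, which counts as a hit.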